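`N[O:9][C:6](=O)[N:1]=[CH2:4]`

The ring of four reacting atoms at the saddle point consists of O9, C6, N1 and C4, bonded in that sequence, in the reaction `N[O:9][C:6](=O)[N:1]=[CH2:4]>>N[O:9][CH2:4][N:1]=[C:6]=O`. This step is classed by the bonds that change in it: a carbon-oxygen bond forms, a carbon-oxygen bond breaks, a carbon-nitrogen single bond becomes a double bond and a carbon-nitrogen double bond becomes a single bond; the other members are steps that start from one molecule, taken from a public data set and computed anew, that share this pattern. In the steps of one class the same bonds change and the same ones share an atom; the members have at most 9 non-hydrogen atoms. The reactant has six non-hydrogen atoms and no ring. A methylene group, C4 with its two hydrogens, stands at one end and is joined by a double bond to N1. N1 bears no hydrogen, and its other neighbour is the carbonyl carbon C6. C6 has three neighbours: N1, a doubly bonded oxygen and O9. O9 is a singly bonded oxygen, and its other neighbour is an amino nitrogen with two hydrogens, at the other end of the molecule. One bond forms and one breaks between the labelled atoms: C4-O9 forms and C6-O9 breaks. Both remaining changes lie at N1: C4-N1 drops to a single bond and C6-N1 rises to a double bond. The product is an isocyanate, new in two places: C6 now bears two double bonds, to N1 and to its oxygen, and nothing else, and C4 now bears O9 and N1 as a methylene bridge between them. In this class one molecule passes through the saddle point; its barriers here are measured from the minimum at the reactant end of the path, at B3LYP-D3(BJ)/def2-SVP, on that level's own geometries and harmonic frequencies, the gas ideal at 1 atm, 298.15 K. To reach a free energy of activation the electronic barrier is corrected for zero-point energy, for thermal enthalpy and, through minus the temperature times its change, for entropy. The electronic barrier of this step, 41.1 kcal/mol, becomes 40.6 kcal/mol in free energy: the correction amounts to -0.5 kcal/mol. 66 steps counted for the class: a median correction of -1.5 kcal/mol, four in five between -2.9 kcal/mol and -0.5 kcal/mol; this step's correction lies at the upper end of that range. For a further step of the class: its electronic barrier less 1.5 kcal/mol, margin 1.4 kcal/mol: enough in at least four of five counted steps. Here: 41.1 kcal/mol less 1.5 kcal/mol leaves 39.6 kcal/mol, against 40.6 kcal/mol computed: 1.0 kcal/mol apart, inside the margin.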